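How high is the barrier of the step `COC/[CH:3]=[CH:8]/[CH:7]=[CH2:9].N#C[C:2]#[CH:6]>>COC[C@@H:3]1[CH:8]=[CH:7][CH2:9][C:2](C#N)=[CH:6]1`, and how far does that number differ from one level of theory to another?

At the saddle point the reacting atoms form a ring that runs C9, C7, C8, C3, C6, C2. C9 is the methylene end of `[CH2:9]=[CH:7]/[CH:8]=[CH:3]/COC`, and C3, at its other end, carries the methoxymethyl group. C2 of `[CH:6]#[C:2]C#N` carries the cyano group, and C6 carries a hydrogen. Two bonds form, C9-C2 and C3-C6. C8-C3 drops to a single bond, C9-C7 drops to a single bond, and C7-C8 rises to a double bond. C2-C6, drawn triple on the left, is drawn double in the product. The step drawn here, read from left to right, is a Diels-Alder reaction with an alkyne as the dienophile.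

The saddle point and the minima on both sides were optimised at B3LYP-D3(BJ)/def2-SVP, and every other level here is a single point on those geometries. What does each of the other levels do to the barrier, and in which direction? How high is the barrier at each of them? Here the level is B3LYP-D3(BJ)/def2-SVP in the gas phase, energies are told in electronic energy and a barrier is measured from the separated molecules, save where something else is named.

Take the basis set alone to begin with: from B3LYP-D3(BJ)/def2-SVP to B3LYP-D3(BJ)/def2-TZVP//B3LYP-D3(BJ)/def2-SVP the barrier, counted from the separated molecules, rises by 2.8 kcal/mol; both barriers are in electronic energy in the gas phase. Within the same family of names, from B3LYP-D3(BJ)/def2-SVP to B3LYP/6-31G(d)//B3LYP-D3(BJ)/def2-SVP the barrier, counted from the separated molecules, rises by 6.8 kcal/mol; both barriers are in electronic energy in the gas phase. Two levels remain, and they share a basis set. With the first of them, from B3LYP-D3(BJ)/def2-SVP to M06-2X/6-311+G(d,p)//B3LYP-D3(BJ)/def2-SVP the barrier, counted from the separated molecules, rises by 4.1 kcal/mol; both barriers are in electronic energy in the gas phase. With the second, from B3LYP-D3(BJ)/def2-SVP to ωB97X-D/6-311+G(d,p)//B3LYP-D3(BJ)/def2-SVP the barrier, counted from the separated molecules, rises by 5.7 kcal/mol; both barriers are in electronic energy in the gas phase.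

What are the barriers themselves, taken in the same order? The reference value for the step is an 11.9 kcal/mol barrier above the separated molecules, in electronic energy at B3LYP-D3(BJ)/def2-SVP in the gas phase. Next in line stands a 14.7 kcal/mol barrier above the separated molecules, in electronic energy at B3LYP-D3(BJ)/def2-TZVP//B3LYP-D3(BJ)/def2-SVP in the gas phase. The third value is an 18.7 kcal/mol barrier above the separated molecules, in electronic energy at B3LYP/6-31G(d)//B3LYP-D3(BJ)/def2-SVP in the gas phase. Of the pair that shares a basis set, one gives the step a 16.0 kcal/mol barrier above the separated molecules, in electronic energy at M06-2X/6-311+G(d,p)//B3LYP-D3(BJ)/def2-SVP in the gas phase. The other gives it a 17.6 kcal/mol barrier above the separated molecules, in electronic energy at ωB97X-D/6-311+G(d,p)//B3LYP-D3(BJ)/def2-SVP in the gas phase.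

How do the two sides of the step stand to each other in energy, level by level? The reference value here is a reaction energy that comes to -67.5 kcal/mol between the separate, relaxed molecules of the two sides, in electronic energy at B3LYP-D3(BJ)/def2-SVP in the gas phase. Next in line stands a reaction energy that comes to -61.0 kcal/mol between the separate, relaxed molecules of the two sides, in electronic energy at B3LYP-D3(BJ)/def2-TZVP//B3LYP-D3(BJ)/def2-SVP in the gas phase. The third value is a reaction energy that comes to -61.2 kcal/mol between the separate, relaxed molecules of the two sides, in electronic energy at B3LYP/6-31G(d)//B3LYP-D3(BJ)/def2-SVP in the gas phase. The pair that shares a basis set opens with a reaction energy that comes to -66.6 kcal/mol between the separate, relaxed molecules of the two sides, in electronic energy at M06-2X/6-311+G(d,p)//B3LYP-D3(BJ)/def2-SVP in the gas phase. Its second member gives a reaction energy that comes to -69.2 kcal/mol between the separate, relaxed molecules of the two sides, in electronic energy at ωB97X-D/6-311+G(d,p)//B3LYP-D3(BJ)/def2-SVP in the gas phase.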